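Start with what is drawn. One partner, `C=[C-:5][NH+:4]=[CH2:9]`, is a short chain: C5 carries the formal negative charge and a terminal methylene group by a double bond, its neighbour N4 carries the positive charge and one hydrogen, and N4 is double-bonded to the methylene carbon C9. The other partner, `C[C@@H:8]1N[CH2:2]1`, is a three-membered ring made of one nitrogen and two carbons; C8 bears a methyl group, C2 is a plain methylene.

The product, `C=[C:5]1[NH:4][CH2:9][CH2:2]N[CH:8]1C`, is a six-membered ring with two nitrogens. Comparing the drawings tells which bonds have to change. C8-C5 forms and C2-C9 forms, so each end of the chain picks up one carbon of the small ring. C8-C2 breaks, and that is the carbon-carbon bond of the small ring, while both of its bonds to nitrogen stay. C9-N4 drops to a single bond. The methylene group outside the ring on C5 is kept, and the methyl group ends up on the carbon next to it.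

All of this is written as one step through one saddle point. How high is the barrier for opening a carbon-carbon bond in this way? And how far does the answer depend on the level at which the energy is taken? A word on bookkeeping comes before any energy: unless something else is named, an energy here is an electronic energy at B3LYP-D3(BJ)/def2-SVP in the gas phase, and a barrier is counted from the separated molecules. The saddle point and the minima on both sides were optimised at B3LYP-D3(BJ)/def2-SVP, and every other level is a single point on those geometries.

For the step at the geometry's own level the calculation finds a barrier in electronic energy above the separated molecules at B3LYP-D3(BJ)/def2-SVP in the gas phase that comes to 37.9 kcal/mol.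

Next comes the same method without its dispersion term, which gives a barrier in electronic energy above the separated molecules at B3LYP/def2-SVP//B3LYP-D3(BJ)/def2-SVP in the gas phase that comes to 45.2 kcal/mol. As for the shift, set against B3LYP-D3(BJ)/def2-SVP, B3LYP/def2-SVP//B3LYP-D3(BJ)/def2-SVP raises the barrier, counted from the separated molecules, by 7.2 kcal/mol, both in electronic energy in the gas phase.

Then the two levels with the other basis set. One of them yields a barrier in electronic energy above the separated molecules at M06-2X/def2-TZVP//B3LYP-D3(BJ)/def2-SVP in the gas phase that comes to 42.9 kcal/mol. Here, set against B3LYP-D3(BJ)/def2-SVP, M06-2X/def2-TZVP//B3LYP-D3(BJ)/def2-SVP raises the barrier, counted from the separated molecules, by 5.0 kcal/mol, both in electronic energy in the gas phase.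

The remaining level returns a barrier in electronic energy above the separated molecules at ωB97M-V/def2-TZVP//B3LYP-D3(BJ)/def2-SVP in the gas phase that comes to 42.4 kcal/mol. For this one, set against B3LYP-D3(BJ)/def2-SVP, ωB97M-V/def2-TZVP//B3LYP-D3(BJ)/def2-SVP raises the barrier, counted from the separated molecules, by 4.4 kcal/mol, both in electronic energy in the gas phase.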